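`c1ccc([CH:6]=[N+:4]=[N-:5])cc1.FC(F)[C:8]#[CH:9]>>FC(F)[C:8]1=[CH:9][N:5]=[N:4][C@H:6]1c1ccccc1`

`[CH2:6]=[N+:4]=[N-:5].FC(F)[C:8]#[CH:9]>>FC(F)[C:8]1=[CH:9][N:5]=[N:4][CH2:6]1`

One class holds both reactions shown: taken from left to right as drawn, either one is a 1,3-dipolar cycloaddition of a diazo compound to an alkyne.

One swap separates the two drawings: on C6, the phenyl member carries a phenyl group where the hydrogen member carries a hydrogen. The left-hand side of each reaction holds two molecules. One is the diazo compound, the chain C6, N4, N5, with a formal positive charge on N4 and a formal negative charge on N5. The other is the alkyne, with a hydrogen on C9 and a difluoromethyl group on C8. The right-hand side of each holds one molecule, a ring of five atoms running C6, N4, N5, C9, C8 and back to C6, with no formal charges. Two bonds form: C6-C8 and N5-C9. C6-N4 drops to a single bond. C8-C9 is drawn triple on the left and double on the right. The changed group sits directly on C6, an atom whose bonds change, on both sides of the reaction. On the right, C6 is the ring carbon bonded to N4 and C8. There, the hydrogen member has two hydrogens on C6, and the phenyl member has one hydrogen and the phenyl group.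

A difference of 1.0 kcal/mol or less is too close to call; above that, the lower reaction energy is the more negative or less positive one; for both members the reaction energy is taken between the separate, relaxed molecules of the two sides, right-hand side less left-hand side; the reaction energies compared are electronic ones, for the gas phase; at neither level is a structure relaxed again: reactants and products stand as optimised at B3LYP-D3(BJ)/def2-SVP.

For the reaction energy at M06-2X/def2-TZVP the calculation returns -51.4 kcal/mol for the phenyl member and -56.4 kcal/mol for the hydrogen member, so that the hydrogen member lies 5.0 kcal/mol lower.

The reaction energies at ωB97M-V/def2-TZVP are -56.8 kcal/mol (the phenyl member) and -60.5 kcal/mol (the hydrogen member); the difference comes to 3.7 kcal/mol, and the lower value belongs to the hydrogen member.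

The difference, the hydrogen member's reaction energy less the phenyl member's, is itself a reaction energy: that of a formal exchange, the hydrogen member's reaction run forwards and the phenyl member's run backwards.

The phenyl member's reaction energy shifts by -5.4 kcal/mol between M06-2X/def2-TZVP and ωB97M-V/def2-TZVP; the hydrogen member's shifts by -4.1 kcal/mol; the difference was -5.0 kcal/mol and becomes -3.7 kcal/mol: a change of 1.3 kcal/mol.

The count for this class covers 566 pairs built from 491 reactions: 0.4 kcal/mol is the median size of a difference's change, 5.2 kcal/mol that of a reaction energy's shift; in eight pairs out of ten the change is 0.7 kcal/mol or less; a lower member can be named at M06-2X/def2-TZVP in 446 pairs: at ωB97M-V/def2-TZVP the same member is lower in 436, the other in none, and the call is too close in 10; this pair was itself counted for the class.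

Given a further pair from this class, take the difference as it stands at M06-2X/def2-TZVP and use that value at ωB97M-V/def2-TZVP: eight pairs out of ten stay within 0.7 kcal/mol; in 436 of the 446 ranked pairs the lower member stays the same; a difference changes by 0.4 kcal/mol in the median, a reaction energy on its own shifts by 5.2 kcal/mol: at least twice as much; the counts compare one setting with the other and give no verdict on either level.

Held against that rule, this pair's difference changes by 1.3 kcal/mol, outside the rule's 0.7 kcal/mol; at M06-2X/def2-TZVP as at ωB97M-V/def2-TZVP, the lower reaction energy belongs to the hydrogen member.

How often such an estimate holds was counted on some computed cases of the class; for further cases it may hold less often.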